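A: Looking at `O(C)c1ccc(cc1)-c1cn(nn1)-c1[c:7](c(cc(c1F)F)F)[O-:9].[CH3:2][Br:3]>>[c:7]1(c(c(c(F)cc1F)F)-n1nnc(c1)-c1ccc(cc1)OC)[O:9][CH3:2].[Br-:3]`, the forecaster pictured O9 attacking the methyl carbon C2 while bromide leaves.

B: What is the step, as drawn?

A: The drawing shows a displacement of halide from an alkyl halide by an aryloxide.

B: What did the forecaster make of the two partners?

A: The forecaster reasoned that a methyl carbon should offer the easiest access and that bromide should leave well.

B: And the attacking oxygen?

A: It expected a poor nucleophile for an anion. The forecaster argued that the charge should be spread into the ring and drained by the three fluorines and the triazole nitrogen.

B: Would the partners lose anything on reaching the transition state?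

A: The forecaster assumed that contacts between the methyl hydrogens and the anion would be partly given up. The forecaster concluded that this anion should need a greater climb than a simple alkoxide.

B: What would a weak nucleophile do to the two lengths?

A: The forecaster reasoned that it should make the reaction less exothermic and place the transition state later. It expected C2-Br3 to be well stretched beyond its normal value, and it expected O9-C2 to remain long against its final value.

B: Then let us turn to the calculation. What stands behind its numbers?

A: Both geometries and energies were taken from a neural network potential named OrbMol v2. Note that gas-phase free energy (low modes treated after Grimme, 1 atm and 298 K) is meant, counted from the complex of the two partners, where nothing else is named.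

B: How high is the climb?

A: The computation shows a 17.9 kcal/mol barrier. The blind forecast of 16.0 kcal/mol for the barrier ended up 1.9 kcal/mol too low. The path was traced from one initial conformer.

B: What about the bonding at the saddle point?

A: Wiberg bond orders and charges are from GFN2-xTB. The computed structure carries an O9-C2 bond order of 0.31 at the saddle point, a C2-Br3 bond order of 0.59 and a C7-O9 bond order of 1.34.

B: Does charge move between the partners?

A: The substrate has given up charge at the saddle point, and the bromomethane has taken up charge at the saddle point.

B: Now the breaking bond.

A: The optimised structures show C2-Br3 at 1.96 Å at the path's start and C2-Br3 measuring 2.39 Å in the transition state. The guess of 2.33 Å for C2-Br3 was 0.06 Å too short.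

B: And the new bond?

A: The optimised structures show O9-C2 measuring 1.45 Å at the path's product end and O9-C2 measuring 1.99 Å in the transition structure. The guess of 2.00 Å for O9-C2 proved 0.01 Å too long. The potential was trained to match ωB97M-V/def2-TZVPD.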